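Look at the drawn reaction, `CC[C:5][O:2]C.C1CC1[SiH3:1]>>CC[C@H:5]([O:2]C)[SiH2:1]C1CC1`: C5-Si1 and C5-H1 have to form, and Si1-H1 has to break. As drawn, from left to right, this step is an insertion of a singlet carbene into the Si-H bond of a hydrosilane. Partner A is `CC[C:5][O:2]C`, which bears O2 and C5, and partner B is `[SiH3:1]C1CC1`, which bears Si1 and H1. What surrounds the reacting atoms? As drawn, C5 carries two groups, an ethyl group and O2 with its methyl group. Partner B contains a three-membered carbon ring. Si1 holds that ring, H1 and two further hydrogens. So H1 has to travel from Si1 to C5, and C5 ends up bonded to Si1 as well.

That leaves you with three questions. Which partner gives electrons? Do the two new bonds on C5 grow at the same pace? And how high is the climb?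

Take the electrons to begin with. Charges are IAO charges and bond orders are Wiberg bond orders in the IAO basis, at B3LYP-D3(BJ)/def2-SVP. Looking at the frontier orbitals of the separate partners, the gap from the HOMO of partner A to the LUMO of partner B at B3LYP-D3(BJ)/def2-SVP, 6.5 eV, is smaller than the gap from the HOMO of partner B to the LUMO of partner A at B3LYP-D3(BJ)/def2-SVP, 7.4 eV. And the charge itself? At the saddle point, partner A has given up 0.13 e of charge at the transition state, and partner B has taken up 0.13 e of charge at the transition state.

Now let's look at that saddle point, which has a single imaginary frequency of 150i cm-1. What does the structure look like? The optimised geometry has C5-Si1 at 2.18 Å and C5-H1 at 2.04 Å and Si1-H1 at 1.55 Å at the transition state. For comparison, the starting material has an Si1-H1 distance of 1.49 Å at the reactant end of the path.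

Which of the two new bonds has come further? At the transition state, C5-Si1 is further along than C5-H1, and the bond order of C5-Si1 at the transition state, 0.45, is larger than that of C5-H1, 0.17. Put in terms of progress, C5-Si1 has made 50% of its change in bond order at the transition state, C5-H1 has made 18% of its change in bond order, and Si1-H1 has made 22% of its change in bond order. What about the bond to oxygen? For that bond the structure has a bond order of 1.35 for C5-O2. Where, then, does this point lie between the two ends? The three forming and breaking bonds have made 30% of their change in bond order on average, and the transition state is early.

What about the sequence along the path? Along the path C5-H1 lags behind C5-Si1, and along the path Si1-H1 and C5-H1 change together. The path runs in two stages through a single transition state, with no minimum between them. And what moves in the imaginary mode? C5-H1 makes up 63% of the stretching of the three forming and breaking bonds in the imaginary mode, and C5-Si1 makes up 34% of the stretching of the three forming and breaking bonds in the imaginary mode.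

So how high is the climb? Unless something else is named, barriers are counted from the complex of the two partners and given in electronic energy, in the gas phase, at B3LYP-D3(BJ)/def2-TZVP//B3LYP-D3(BJ)/def2-SVP. The calculation gives a 4.0 kcal/mol barrier at B3LYP-D3(BJ)/def2-TZVP//B3LYP-D3(BJ)/def2-SVP in the gas phase, in electronic energy, above the complex of the two partners. Where does the step end? It arrives at `CC[C@H](OC)[SiH2]C1CC1`, with a reaction energy of -59.4 kcal/mol at B3LYP-D3(BJ)/def2-TZVP//B3LYP-D3(BJ)/def2-SVP in the gas phase, in electronic energy, between the minima at the two ends of the path.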